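Start with what sits on the reacting atoms. The first molecule is `C[C:7]#[N+:2][CH2-:1]`. Its chain runs from a bare methylene end, C1, through N2 to C7, and C7 carries a methyl group. The second molecule is `C[C:5](Oc1ccccc1)=[CH2:3]`. Its double bond joins C3, a bare methylene, to C5, and C5 carries a methyl group and a phenoxy group, with the oxygen bonded straight to C5. So each molecule brings one bare carbon and one substituted carbon to the reaction. Nothing on the phenyl ring or on any of the methyl groups is drawn as changing.

Two ends on one molecule and two ends on the other can pair in two ways, and two bonds form on each way. The substituted carbon at substituted carbon path is `C[C:7]#[N+:2][CH2-:1].C[C:5](Oc1ccccc1)=[CH2:3]>>C[C:7]1=[N:2][CH2:1][CH2:3][C@:5]1(C)Oc1ccccc1`. Here C7-C5 forms and C1-C3 forms, and the product is `CC1=NCC[C@]1(C)Oc1ccccc1`. In that product the two substituted carbons are bonded to each other, and the two methylene carbons are bonded to each other. The substituted carbon at unsubstituted carbon path is `C[C:7]#[N+:2][CH2-:1].C[C:5](Oc1ccccc1)=[CH2:3]>>C[C:7]1=[N:2][CH2:1][C@:5](C)(Oc2ccccc2)[CH2:3]1`. Here C7-C3 forms and C1-C5 forms, and the product is `C[C:7]1=[N:2][CH2:1][C@:5](C)(Oc2ccccc2)[CH2:3]1`. In that product each methylene carbon stands next to C5, and C3 links C5 to C7. On both paths C5-C3 drops to a single bond. Either way the product holds a five-membered ring with one nitrogen in it. Both products keep C7 as a ring carbon with its methyl group, doubly bonded to N2.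

What is there to choose between the two pairings? The forecaster reasoned that the phenoxy oxygen would feed electrons into the double bond. The forecaster thought that the filled orbital of the dipole would be concentrated on C1 (probably a mistake, as in a simple nitrile ylide it is usually held to be largest on the nitrile carbon, C7), and that the empty orbital of the alkene would be concentrated on C5. On that premise, the contact should join C1 to C5 and leave C7 to pair with C3. The forecaster argued that the other pairing would force two substituted carbons to approach each other, and that the pairing of C1 with C5 would give each substituted carbon a bare partner. The forecaster expected that the substituted carbon at unsubstituted carbon path would have the lower barrier.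

Barriers are counted from the separated molecules; unless something else is named they are given in electronic energy, in the gas phase, at ωB97M-V/def2-TZVP//B3LYP-D3(BJ)/def2-SVP. Now the two barriers. The blind forecast that the substituted carbon at unsubstituted carbon path would have the lower barrier does not hold: the barrier in electronic energy above the separated molecules at ωB97M-V/def2-TZVP//B3LYP-D3(BJ)/def2-SVP in the gas phase on the substituted carbon at unsubstituted carbon path, 11.0 kcal/mol, and that on the substituted carbon at substituted carbon path, 10.0 kcal/mol, are about the same. Put as a single gap, the barrier in electronic energy above the separated molecules at ωB97M-V/def2-TZVP//B3LYP-D3(BJ)/def2-SVP in the gas phase of the substituted carbon at substituted carbon path and that of the substituted carbon at unsubstituted carbon path lie 1.0 kcal/mol apart, which counts as about the same. The substituted carbon at substituted carbon path and the substituted carbon at unsubstituted carbon path lie too close to name a winner.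

What do the two transition states look like? The bond orders are of Wiberg's kind, in the IAO basis, at B3LYP-D3(BJ)/def2-SVP. Take the pairing of the two substituted carbons: C7-C5 has made 25% of its change in bond order at the transition state of the substituted carbon at substituted carbon path, and C1-C3 has made 24% of its change in bond order. At the transition state of the substituted carbon at substituted carbon path, C7-C5 and C1-C3 are about equally far along. Now the crossed pairing: C7-C3 has made 25% of its change in bond order at the transition state of the substituted carbon at unsubstituted carbon path, and C1-C5 has made 24% of its change in bond order. At the transition state of the substituted carbon at unsubstituted carbon path, C7-C3 and C1-C5 are about equally far along. As for the position on the path, the transition state is early in both paths. Comparing the two saddle points as a pair, the two paths are about the same in the mean share of their change in bond order that the two forming bonds have made and the synchronicity, all at the transition state.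

Next come the two products. The reaction energy in electronic energy between the separate, relaxed molecules of the two sides at ωB97M-V/def2-TZVP//B3LYP-D3(BJ)/def2-SVP in the gas phase on the substituted carbon at unsubstituted carbon path, -74.4 kcal/mol, and that on the substituted carbon at substituted carbon path, -74.8 kcal/mol, are about the same. One further pair of barriers remains. The barrier in electronic energy above the separated molecules at B3LYP-D3(BJ)/def2-SVP in the gas phase on the substituted carbon at unsubstituted carbon path, 7.3 kcal/mol, and that on the substituted carbon at substituted carbon path, 6.5 kcal/mol, are about the same.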